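`Fc1ccc([C:7]#[N+:5][O-:2])cc1.C[C:3]#[C:9]C(F)(F)F`

Let us start at the board with a ring of five atoms, C7, N5, O2, C9 and C3, and write the reaction that holds it: `Fc1ccc([C:7]#[N+:5][O-:2])cc1.C[C:3]#[C:9]C(F)(F)F>>C[c:3]1[c:7](-c2ccc(F)cc2)[n:5][o:2][c:9]1C(F)(F)F`. As drawn, from left to right, this step is a 1,3-dipolar cycloaddition of a nitrile oxide to an alkyne. On the left, C7, N5 and O2 stand in a row, and C7 carries the fluorinated aryl ring. In the second molecule, C3 and C9 are the two carbons of the triple bond, C3 carrying the methyl group and C9 the trifluoromethyl group. Two bonds form, C7-C3 and O2-C9, and the ring closes.

So what do we mean when we speak of the barrier of this one saddle point? How high is it, and from which starting point do we count? What happens to the figure when the method changes and the structures stay? And what does a surrounding medium do to it?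

We need a convention for the board: barriers are counted from the separated molecules; unless something else is named they are given in electronic energy, in the gas phase, at ωB97M-V/def2-TZVP//B3LYP-D3(BJ)/def2-SVP. On that convention, the calculation gives a 15.2 kcal/mol barrier in electronic energy above the separated molecules at ωB97M-V/def2-TZVP//B3LYP-D3(BJ)/def2-SVP in the gas phase.

The two partners also form a complex, and this minimum at the reactant end of the path is a starting point of its own. How far apart do the two zeros lie? Counted from the complex of the two partners the barrier in electronic energy at B3LYP-D3(BJ)/def2-SVP in the gas phase is 6.5 kcal/mol higher than counted from the separated molecules. The depth of the complex is no sharp number here: in a double-zeta basis close partners borrow each other's basis functions, and that lowers both the complex and the transition state by a few kcal/mol against the separated molecules. Now let us keep the complex as our zero for a moment and look at the saddle point again. From there we have a 19.5 kcal/mol barrier in electronic energy above the complex of the two partners at ωB97M-V/def2-TZVP//B3LYP-D3(BJ)/def2-SVP in the gas phase.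

Next we leave every structure alone and change only the method. What does each method make of the same saddle point? Keeping the structures of the saddle point and of the minima on both sides as B3LYP-D3(BJ)/def2-SVP gave them, the barrier in electronic energy above the separated molecules in the gas phase is 11.9 kcal/mol at B3LYP-D3(BJ)/def2-SVP, 14.7 kcal/mol at M06-2X/6-31G(d), 14.4 kcal/mol at PBE0-D3(BJ)/def2-TZVP, 18.2 kcal/mol at ωB97X-D/def2-TZVP and 15.2 kcal/mol at ωB97M-V/def2-TZVP. Let us take the shifts one at a time. Going from B3LYP-D3(BJ)/def2-SVP to M06-2X/6-31G(d)//B3LYP-D3(BJ)/def2-SVP, in electronic energy in the gas phase, raises the barrier, counted from the separated molecules, by 2.8 kcal/mol. Likewise, going from B3LYP-D3(BJ)/def2-SVP to PBE0-D3(BJ)/def2-TZVP//B3LYP-D3(BJ)/def2-SVP, in electronic energy in the gas phase, raises the barrier, counted from the separated molecules, by 2.5 kcal/mol. And going from B3LYP-D3(BJ)/def2-SVP to ωB97X-D/def2-TZVP//B3LYP-D3(BJ)/def2-SVP, in electronic energy in the gas phase, raises the barrier, counted from the separated molecules, by 6.3 kcal/mol.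

The medium comes last. Going from the gas phase to a conductor-like polarizable continuum model of acetonitrile at B3LYP-D3(BJ)/def2-SVP, in electronic energy, moves the barrier, counted from the separated molecules, by 0.5 kcal/mol, which counts as about the same. In the second model, going from the gas phase to the SMD (solvation model based on density) continuum model of acetonitrile at B3LYP-D3(BJ)/def2-SVP, in electronic energy, moves the barrier, counted from the separated molecules, by 0.8 kcal/mol, which counts as about the same. For toluene, going from the gas phase to a conductor-like polarizable continuum model of toluene at B3LYP-D3(BJ)/def2-SVP, in electronic energy, moves the barrier, counted from the separated molecules, by 0.4 kcal/mol, which counts as about the same. In its second model, going from the gas phase to the SMD (solvation model based on density) continuum model of toluene at B3LYP-D3(BJ)/def2-SVP, in electronic energy, raises the barrier, counted from the separated molecules, by 1.5 kcal/mol.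

Where does the step lead? We read a reaction energy in electronic energy between the minima at the two ends of the path at B3LYP-D3(BJ)/def2-SVP in the gas phase that comes to -70.8 kcal/mol. We also read a reaction energy in electronic energy between the minima at the two ends of the path at ωB97M-V/def2-TZVP//B3LYP-D3(BJ)/def2-SVP in the gas phase that comes to -77.0 kcal/mol.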